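`O=[N+]([O-])c1cccc([S@@:8]([CH2:3][CH:5]=[CH2:9])=[O:7])c1`

The question asks which bonds change when an allyl aryl sulfoxide turns into its isomer, and what barrier the step has.

As drawn, sulfur S8 carries three groups: the oxygen O7 on a double bond, the methylene carbon C3 of an allyl chain, and a benzene ring with a nitro group meta to sulfur. C3 is joined to the methine carbon C5, and C5 is joined to the terminal methylene carbon C9 by a double bond. The chain O7, S8, C3, C5, C9 thus runs through five atoms, with O7 at one end and C9 at the other. S8 is drawn as a stereocentre with a defined configuration.

The reaction as drawn is `O=[N+]([O-])c1cccc([S@@:8]([CH2:3][CH:5]=[CH2:9])=[O:7])c1>>O=[N+]([O-])c1cccc([S:8][O:7][CH2:9][CH:5]=[CH2:3])c1`. The step drawn here, read from left to right, is a [2,3]-sigmatropic rearrangement of an allylic sulfoxide or selenoxide (the Mislow-Evans type).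

One bond forms and one breaks. The C9-O7 bond forms, which gives the oxygen a carbon neighbour at the former alkene terminus. The C3-S8 bond breaks, which leaves the aryl ring and O7 as the two groups on sulfur, and S8 carries no stereo mark in the product. The S8-O7 bond drops to a single bond. Along the chain, the C5-C3 bond rises to a double bond and C3 becomes the new terminal methylene carbon, while the C9-C5 bond drops to a single bond and C9 becomes the methylene carbon on oxygen. At the saddle point the reacting atoms S8, O7, C9, C5 and C3 form a ring of five atoms. The benzene ring and the nitro group have no bond among those that change.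

The geometries come from B3LYP-D3(BJ)/def2-SVP; the barriers, electronic energies in the gas phase, count from the reactant at its lowest located minimum. This step's barrier reads 11.2 kcal/mol at B3LYP-D3(BJ)/def2-SVP and 17.1 kcal/mol at B3LYP-D3(BJ)/def2-TZVP, a move by +5.9 kcal/mol. In its class, 99 steps computed alike, the same change comes to +5.9 kcal/mol in the median and to between +2.4 kcal/mol and +7.2 kcal/mol in eight of ten: this step lies inside that span. A next step of this class computed alike: its barrier at B3LYP-D3(BJ)/def2-SVP plus the class's median, give or take 3.5 kcal/mol, is what to expect at B3LYP-D3(BJ)/def2-TZVP: it held in eight of ten or more of these steps. On this step itself 11.2 kcal/mol with the median added gives 17.1 kcal/mol, 0.0 kcal/mol from the 17.1 kcal/mol at B3LYP-D3(BJ)/def2-TZVP: within that allowance; taken as it is, the barrier at B3LYP-D3(BJ)/def2-SVP misses that at B3LYP-D3(BJ)/def2-TZVP by 5.9 kcal/mol; this step is itself among the 99 steps counted.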